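Question: how does the lactam `C[C:8]1=[C:5](N)[NH:4][C:9](=O)C1` contract to the cyclopropanone `[H]/N=C(\N)C1(C)CC1=O`, where on the path does the transition state lie, and how high is the barrier?

Start with the structures as drawn. The reactant is a ring of five atoms. C8 carries a methyl group and is doubly bonded to C5. C5 carries an amino group and is bonded to the ring nitrogen N4, which bears a hydrogen. N4 is bonded to the carbonyl carbon C9, and a methylene group links C9 back to C8. In the product C9 sits in a ring of three atoms with C8 and that methylene group, while N4 stays attached only to C5 and its hydrogen. So C9-C8 forms and N4-C9 breaks. N4-C5 rises to a double bond, and C5-C8 drops to a single bond. With labels the step is `C[C:8]1=[C:5](N)[NH:4][C:9](=O)C1>>[H]/[N:4]=[C:5](\N)[C:8]1(C)C[C:9]1=O`. The reacting atoms N4, C5, C8 and C9 form a ring of four atoms in the transition state.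

What would one expect from the structures alone? The forecaster reasoned that C8 is the nucleophilic carbon of an enamine, and it reasoned that the amino group on C5 adds to its electron density. The forecaster judged C9 to be a weak electrophile because of the conjugation of the amide. It therefore expected C9-C8 to form first and N4-C9 to break afterwards, so that the path would run in two stages through a single transition state. The forecaster thought that the step is strongly uphill, since a conjugated lactam would be traded for a small ring. The transition state should therefore be late and look like the product. The barrier was expected to be large because a poor electrophile would have to be attacked while the ring contracts.

Now follow the path. Two conventions come first: unless something else is named, an energy here is an electronic energy at B3LYP-D3(BJ)/def2-SVP in the gas phase, and a barrier is counted from the minimum at the reactant end of the path, and by bond order is meant the Wiberg bond order in the IAO basis. Look at the two bonds to C9 near the reactant end: the calculation gives that at 25% of the stretch of the path in which the bonds change the electronic energy at B3LYP-D3(BJ)/def2-SVP in the gas phase is 27.3 kcal/mol above the minimum at the reactant end of the path, with C9-C8 at 2.20 Å (bond order 0.04), N4-C9 at 1.46 Å (0.96). Next, look at the same two bonds at the top of the profile, where at 76% of that stretch the energy is 64.0 kcal/mol, with C9-C8 at 1.80 Å (bond order 0.51), N4-C9 at 2.09 Å (0.31).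

Where does the top lie? On the position: the blind forecast that the transition state would be late holds: judged by how far the bond changes have come, the transition state is late. Which of the two bonds goes first? On the sequence: the forecast that C9-C8 would change before N4-C9 along the path has the numbers leaning against it: the bond orders at the top put the breaking of N4-C9 ahead, though the lead is not wide enough on every measure for a firm call. On the shape of the path: the forecast that the path would run in two stages does not hold: along the path the bonds change in one stage.

How high is the climb? The calculation gives a 64.0 kcal/mol barrier in electronic energy above the minimum at the reactant end of the path at B3LYP-D3(BJ)/def2-SVP in the gas phase. On the same geometries the second method gives a 64.1 kcal/mol barrier in electronic energy above the minimum at the reactant end of the path at ωB97M-V/def2-TZVP//B3LYP-D3(BJ)/def2-SVP in the gas phase. On the height: the blind forecast of 55.0 kcal/mol for the barrier in electronic energy above the minimum at the reactant end of the path at B3LYP-D3(BJ)/def2-SVP in the gas phase was 9.0 kcal/mol too low.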